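The bonds that have to be broken in `Fc1ccc(-c2ccccc2[C:9]2=[CH:7][C:5](=[O:1])[C:10](=[O:2])[O:3]2)cc1>>Fc1ccc(-c2ccccc2[C:9]([CH:7]=[C:5]=[O:1])=[O:3])cc1.[C-:10]#[O+:2]` are O3-C10 and C10-C5, and no bond is drawn between atoms that were unbonded in the reactant. As drawn, from left to right, this step is a loss of carbon monoxide from a furan-2,3-dione to an alpha-oxoketene. The reactant is built on a five-membered ring with one oxygen atom in it. O3 is that ring oxygen, bonded to C9 and to C10. C10 is a carbonyl carbon bearing O2, and its neighbour C5 is a second carbonyl carbon bearing O1, so two carbonyl groups stand side by side in the ring. C5 is joined to C7, which bears one hydrogen and is double-bonded to C9. C9 carries the ring's one substituent, a benzene ring with a para-fluorophenyl group at the position next to the point of attachment. With both of its bonds to the ring broken, C10 leaves with O2 alone, and C10-O2 is drawn as the triple bond of carbon monoxide. In the organic product the ring is open: O3-C9 rises to a double bond, C7-C9 drops to a single bond and C5-C7 rises to a double bond. C5 is now a ketene carbon, double-bonded to both C7 and O1, and C9 is a ketone carbon. The two barriers are taken from the reactant at its lowest located minimum; one level serves throughout, B3LYP-D3(BJ)/def2-SVP in the gas phase, for geometries and harmonic frequencies too; in this class one molecule passes through the saddle point. To the electronic barrier is added the change in zero-point energy, the energy that a molecule's vibrations keep even at absolute zero. This step's barrier is 28.4 kcal/mol in electronic energy and 25.5 kcal/mol with zero-point energy: a correction of -2.9 kcal/mol. 337 steps of the class are counted: their median correction is -2.8 kcal/mol, and four of five run from -3.0 kcal/mol to -2.6 kcal/mol; this step's correction lies inside that range. With only the electronic barrier of a further step in hand: take off 2.8 kcal/mol, keep 0.2 kcal/mol as margin; at least four of five counted steps lay inside. 28.4 kcal/mol less 2.8 kcal/mol leaves 25.6 kcal/mol; computed: 25.5 kcal/mol; the gap, 0.1 kcal/mol, lies inside the margin.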